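Look first at what is on the board. Here is the dimethoxymethyl case, drawn as a reaction: `COC(OC)[C@H:6]([CH:9]=[CH2:1])[N+:5](C)(C)[O-:8]>>COC(OC)/[CH:6]=[CH:9]/[CH2:1][O:8][N:5](C)C`. Here is the reactant of its partner, the 2-fluorophenyl member: `[CH2:1]=[CH:9][C@H:6](c1ccccc1F)[N+:5](C)(C)[O-:8]`. In both, N5 carries two methyl groups and the oxygen O8, with a positive formal charge on N5 and a negative one on O8. C6 is bonded to N5 and to C9, and C9 is double-bonded to the end carbon C1.

What has to happen? C1-O8 forms and C6-N5 breaks. C1-C9 drops to a single bond, and C9-C6 rises to a double bond.

And what has been changed? One group, and it sits on C6, an atom that loses a bond in this step. One member has dimethoxymethyl there, the other 2-fluorophenyl.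

What would one expect from the structures alone? The forecaster pictured C6 partly detached from nitrogen at the transition state and already taking on double-bond character to C9. A group able to conjugate with that developing unsaturation should stabilize the transition state. The forecaster reasoned that the 2-fluorophenyl ring would do this, and it thought the ortho fluorine would change little. The dimethoxymethyl group would offer no such conjugation, and its two oxygens should withdraw electron density from C6. The 2-fluorophenyl member should therefore have the lower barrier, and the forecaster judged the gap to be a conjugative stabilization partly offset by small ortho effects.

What follows is electronic energy at ωB97M-V/def2-TZVP on geometries from B3LYP-D3(BJ)/def2-SVP in the gas phase, with each barrier counted from the reactant at its lowest located minimum, wherever nothing else is named. The blind forecast that the 2-fluorophenyl member would have the lower barrier holds: the barrier in electronic energy above the reactant at its lowest located minimum at ωB97M-V/def2-TZVP//B3LYP-D3(BJ)/def2-SVP in the gas phase for the dimethoxymethyl member, 19.9 kcal/mol, is higher than that for the 2-fluorophenyl member, 15.7 kcal/mol. What separates the two members? The barrier in electronic energy above the reactant at its lowest located minimum at ωB97M-V/def2-TZVP//B3LYP-D3(BJ)/def2-SVP in the gas phase of the 2-fluorophenyl member lies 4.2 kcal/mol below that of the dimethoxymethyl member. Concerning the size of that gap, the blind forecast of 4.0 kcal/mol for the gap by which the 2-fluorophenyl member would lie below the other, both barriers taken in electronic energy above the reactant at its lowest located minimum at ωB97M-V/def2-TZVP//B3LYP-D3(BJ)/def2-SVP in the gas phase, came out 0.2 kcal/mol too small, which counts as a hit.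

Now go to the transition states. The bond orders are of Wiberg's kind, in the IAO basis, at B3LYP-D3(BJ)/def2-SVP. The changed group stands on C6. The bond to ask about now is C6-N5. How long is it? C6-N5 at the transition state of the 2-fluorophenyl member, 2.00 Å, is shorter than that bond at the transition state of the dimethoxymethyl member, 2.15 Å. And how far has it come? The share of its change in bond order that C6-N5 has made at the transition state of the 2-fluorophenyl member, 42%, is smaller than that at the transition state of the dimethoxymethyl member, 58%.

Then move to the other end of the chain, where O8 meets C1. C1-O8 at the transition state of the 2-fluorophenyl member, 2.65 Å, is longer than that bond at the transition state of the dimethoxymethyl member, 2.27 Å, and the share of its change in bond order that C1-O8 has made at the transition state of the dimethoxymethyl member, 26%, is larger than that at the transition state of the 2-fluorophenyl member, 9%.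

Now set the two bonds against each other inside each member. At the transition state of the dimethoxymethyl member, C6-N5 is further along than C1-O8, and at the transition state of the 2-fluorophenyl member, C6-N5 is further along than C1-O8. Where does each transition state stand on its path? The transition state of the dimethoxymethyl member is central, while the transition state of the 2-fluorophenyl member is early.

Where does the step end? The reaction energy in electronic energy between the reactant and the product, each at its lowest located minimum at ωB97M-V/def2-TZVP//B3LYP-D3(BJ)/def2-SVP in the gas phase for the 2-fluorophenyl member, -13.4 kcal/mol, is lower than that for the dimethoxymethyl member, -11.5 kcal/mol.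

How does the barrier go with the C6-N5 distance at the transition state?

In this pair the lower barrier in electronic energy above the reactant at its lowest located minimum at ωB97M-V/def2-TZVP//B3LYP-D3(BJ)/def2-SVP in the gas phase goes with the shorter C6-N5 distance at the transition state.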